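`[CH3:4][CH3:6].N[C:8](N)=[N:9]O`

Look at the bonds to be made, H4-C8 and H6-N9, and the bonds to be broken, C4-H4 and C6-H6, in this reaction: `[CH3:4][CH3:6].N[C:8](N)=[N:9]O>>[CH2:4]=[CH2:6].N[CH:8](N)[NH:9]O`. What changes in this step is this: a carbon-hydrogen bond forms, a hydrogen-nitrogen bond forms, two carbon-hydrogen bonds break, a carbon-carbon single bond becomes a double bond and a carbon-nitrogen double bond becomes a single bond; the class of this step holds steps that start from two molecules, taken from a public data set and computed anew, that share one pattern of such changes with it. Membership goes by the changing bonds and by which of them share an atom, not by what else the molecules bear; the largest member has 9 non-hydrogen atoms.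

What are the two molecules? Ethane, `[CH3:4][CH3:6]`, is two carbons, C4 and C6, joined by a single bond, each bearing three hydrogens; the ones to follow are H4 on C4 and H6 on C6. The partner, `N[C:8](N)=[N:9]O`, is hydroxyguanidine: its central carbon C8 bears two amino groups and a double bond to N9, and N9 bears a hydroxyl group. Neither molecule carries a formal charge. Which atoms does each molecule bring to the reaction? Ethane brings C4, C6, H6 and H4, and hydroxyguanidine brings C8 and N9. You can see that both hydrogens come from ethane, one from each of its carbons, and both end on the partner, one at each end of its double bond. What do the reacting atoms form at the saddle point? They form a ring of six atoms, running C4, H4, C8, N9, H6, C6 and back to C4.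

What is new in the products? In ethene, `[CH2:4]=[CH2:6]`, C6-C4 rises to a double bond, and C4 and C6 each bear two hydrogens. In `N[CH:8](N)[NH:9]O`, C8-N9 drops to a single bond, C8 now bears the former H4 as well as its two amino groups, and N9 bears the former H6 as well as its hydroxyl group.

Both barriers count from the separated molecules, at B3LYP-D3(BJ)/def2-SVP, with geometries and harmonic frequencies of that level, as ideal gases at 298.15 K and 1 atm each; in this class two molecules meet at the saddle point. A free energy of activation holds more than the electronic barrier: the changes in zero-point energy and thermal enthalpy, and the entropy change times minus the temperature. This step's barrier goes from 63.1 kcal/mol in electronic energy to 70.5 kcal/mol in free energy: by +7.4 kcal/mol. The entropy term alone comes to +11.8 kcal/mol: at the saddle point two molecules move as one unit, and free motion has turned into vibration. +8.6 kcal/mol is the median correction over 43 of the class's steps, and +7.4 kcal/mol to +9.4 kcal/mol holds four in five of them; the step told here lies at the lower end of that range. To estimate a further step of this class, add 8.6 kcal/mol to its electronic barrier and expect to be within 1.2 kcal/mol, as for at least four in five counted steps. This step's own sum, 71.7 kcal/mol, misses the computed 70.5 kcal/mol by 1.2 kcal/mol: inside the margin. This step's electronic barrier is better taken from ωB97M-V/def2-TZVP, which on the same geometries gives 72.4 kcal/mol.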